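Two new bonds have to be made in `COC[C:6](COC)=[C:7]=O.CO[C:5]#[CH:2]>>COC[C:6]1(COC)[C:7](=O)[CH:2]=[C:5]1OC`: C6-C5 and C7-C2. C6-C7 drops to a single bond, and the triple bond C2-C5 becomes a double bond. C6 carries the two methoxymethyl groups, C7 carries the oxygen of the carbonyl group, C5 carries the methoxy group and C2 a hydrogen. The product holds a four-membered ring. The step drawn here, read from left to right, is a [2+2] cycloaddition of a ketene with an alkyne to a cyclobutenone.

How high is the climb to the saddle point of this step, and which of the possible heights is meant when somebody says "the barrier"? Each height needs its kind of energy, its zero, its level and its medium named. The reckoning begins in one setting: the setting, unless another is named: electronic energy, ωB97M-V/def2-TZVP//B3LYP-D3(BJ)/def2-SVP, the gas phase, with a barrier measured from the separated molecules. For the climb, the calculation finds a barrier of 18.9 kcal/mol in electronic energy above the separated molecules at ωB97M-V/def2-TZVP//B3LYP-D3(BJ)/def2-SVP in the gas phase.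

What becomes of that height when the bare electronic energy gives way to other kinds of energy? Zero-point energy is the next term, and with it the step has a barrier of 19.8 kcal/mol in electronic energy with zero-point energy above the separated molecules at ωB97M-V/def2-TZVP//B3LYP-D3(BJ)/def2-SVP in the gas phase. Enthalpy brings a barrier of 19.0 kcal/mol in enthalpy above the separated molecules at ωB97M-V/def2-TZVP//B3LYP-D3(BJ)/def2-SVP in the gas phase. For the free energy, the step shows a barrier of 32.8 kcal/mol in free energy (harmonic, 1 atm) above the separated molecules at ωB97M-V/def2-TZVP//B3LYP-D3(BJ)/def2-SVP in the gas phase. The same change of kind can be read at the level of the geometries: the barrier, counted from the separated molecules, rises by 13.9 kcal/mol when free energy (harmonic, 1 atm) takes the place of electronic energy at B3LYP-D3(BJ)/def2-SVP in the gas phase. A separate treatment of the low modes gives a barrier of 33.1 kcal/mol in free energy (low modes after Grimme, 1 atm) above the separated molecules at ωB97M-V/def2-TZVP//B3LYP-D3(BJ)/def2-SVP in the gas phase.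

Which standard state does a free energy refer to? The standard state of a free energy for dissolved molecules is a fixed reference concentration, the molar one, at which each species is counted, in place of a reference pressure. On the molar footing the step has a barrier of 30.9 kcal/mol in free energy (harmonic, 1 M) above the separated molecules at ωB97M-V/def2-TZVP//B3LYP-D3(BJ)/def2-SVP in the gas phase. The same footing, with the low modes after Grimme, yields a barrier of 31.2 kcal/mol in free energy (low modes after Grimme, 1 M) above the separated molecules at ωB97M-V/def2-TZVP//B3LYP-D3(BJ)/def2-SVP in the gas phase.

Do the same geometries give another height at other levels? The barrier in electronic energy above the separated molecules in the gas phase, always with the saddle point and the minima on both sides as optimised at B3LYP-D3(BJ)/def2-SVP, comes to 12.1 kcal/mol at B3LYP-D3(BJ)/def2-SVP, 21.2 kcal/mol at M06-2X/def2-TZVP, 17.6 kcal/mol at ωB97X-D/6-311+G(d,p) and 18.9 kcal/mol at ωB97M-V/def2-TZVP. Two gaps to the level of the geometries complete the comparison. Going from B3LYP-D3(BJ)/def2-SVP to M06-2X/def2-TZVP//B3LYP-D3(BJ)/def2-SVP, in electronic energy in the gas phase, raises the barrier, counted from the separated molecules, by 9.1 kcal/mol. In the same way, going from B3LYP-D3(BJ)/def2-SVP to ωB97X-D/6-311+G(d,p)//B3LYP-D3(BJ)/def2-SVP, in electronic energy in the gas phase, raises the barrier, counted from the separated molecules, by 5.5 kcal/mol.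

What does a surrounding medium do, with two continuum models for each of two solvents? The barrier, counted from the separated molecules, falls by 1.8 kcal/mol on the way from the gas phase into a conductor-like polarizable continuum model of acetonitrile, at B3LYP-D3(BJ)/def2-SVP, in electronic energy. In the other model of that solvent, the barrier, counted from the separated molecules, falls by 1.9 kcal/mol on the way from the gas phase into the SMD (solvation model based on density) continuum model of acetonitrile, at B3LYP-D3(BJ)/def2-SVP, in electronic energy. Turning to the second solvent, the barrier, counted from the separated molecules, moves by 0.9 kcal/mol on the way from the gas phase into a conductor-like polarizable continuum model of toluene, at B3LYP-D3(BJ)/def2-SVP, in electronic energy: the two values count as about the same. In its other model, the barrier, counted from the separated molecules, falls by 1.3 kcal/mol on the way from the gas phase into the SMD (solvation model based on density) continuum model of toluene, at B3LYP-D3(BJ)/def2-SVP, in electronic energy.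

Where does the step lead? The path shows a reaction energy that comes to -52.7 kcal/mol in electronic energy between the minima at the two ends of the path at B3LYP-D3(BJ)/def2-SVP in the gas phase. The step has a reaction energy that comes to -50.7 kcal/mol in electronic energy between the minima at the two ends of the path at ωB97M-V/def2-TZVP//B3LYP-D3(BJ)/def2-SVP in the gas phase.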